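`[Rh+2:6]<-1<-2<-3<-4(<-[c]5([c-]4([c]1(C)[c]2([c]35C)C)C)C)([O:5]C(=[O:4])C(C)(C)C)<-[n:1]1c(nccc1-c1c2c(cccc2)nc[cH:3]1)Nc1ccc(cc1)CC`

The organic partner is a quinoline joined to a pyrimidine, and it sits on rhodium Rh6 through the pyrimidine nitrogen N1, with an ethylphenylamino group on one carbon beside N1 and the quinoline on the other. H3 sits on the quinoline carbon C3. The step reads: `[Rh+2:6]<-1<-2<-3<-4(<-[c]5([c-]4([c]1(C)[c]2([c]35C)C)C)C)([O:5]C(=[O:4])C(C)(C)C)<-[n:1]1c(nccc1-c1c2c(cccc2)nc[cH:3]1)Nc1ccc(cc1)CC>>[Rh+2:6]<-1<-2<-3<-45(<-[n:1]6c(nccc6-c6c7ccccc7nc[c:3]56)Nc5ccc(CC)cc5)(<-[c]5(C)[c]4(C)[c]3([c]2([c-]15C)C)C)<-[O:5]=C([OH:4])C(C)(C)C`. Arrows mark atoms through which ligands lend electrons to the metal, and neighbouring carbons with arrows are held side-on as one unit. At the start Rh6 bears pentamethylcyclopentadienyl and pivalate. As drawn, the step is a metalation of an aromatic carbon by rhodium, with the proton passed to a bound carboxylate. By the drawing, Rh6-C3 and H3-O4 form, and C3-H3 breaks. At the start C3 is within reach of Rh6, a contact that is not drawn. Energies and structures were obtained with OrbMol v2, a neural network potential.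

The forecaster saw the drawing, the kind of step and a note on the starting form, and no number, and took the metal for a cationic, crowded centre with the C3-H3 bond already leaning on it, much of the cost of assembly paid and a moderate barrier in view. It reasoned that the pivalate had to swing until its free oxygen O4 reached H3 while O5 stayed on the metal, helped by a strongly basic carboxylate, by the acidity of C3-H3 on an electron-poor quinoline ring beside a carbon bonded to the ring nitrogen, and by a positive charge that made the metal more electrophilic. Against that it set the crowding from the anilino group and the methyl groups, the cost of bringing the two aromatic rings into one plane for the metallacycle, and a possible hold of the amine hydrogen on the pivalate at the start. For the product it weighed a strong metal-aryl bond and the neutral acid kept through its carbonyl oxygen, perhaps with the new hydroxyl hydrogen bonded, against the lost carboxylate bond, and it judged the step about thermoneutral, perhaps slightly uphill. It pictured the saddle point as fairly late in metal-carbon contact, with H3 roughly midway but still nearer C3.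

Now the calculation. In the reactant form Rh6-C3 is 2.56 Å, at the saddle point 2.21 Å, in the product form 2.03 Å. The guess of 2.24 Å for Rh6-C3 in the transition structure lay 0.03 Å too long. C3-H3 is 1.09 Å in the reactant form and 1.36 Å in the transition state. For C3-H3 in the transition state the guess, 1.36 Å, equals what was computed. At the saddle point H3-O4 is 1.29 Å, in the product form 0.98 Å. The guess that H3 would still be nearer C3 at the saddle point did not hold, as it lies nearer O4. At the transition state the angle C3-H3-O4 comes to 168°. Rh6-O5 moves from 2.07 Å in the reactant form to 2.11 Å in the transition structure and to 2.17 Å in the product form, and Rh6-N1 goes from 2.12 Å through 2.11 Å in the transition structure to 2.09 Å. The angle N1-Rh6-C3 is 76° in the transition state and 77° in the product form, and the angle O5-Rh6-C3 measures 100° at the saddle.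

OrbMol v2 imitates ωB97M-V/def2-TZVPD, and a small network trained at this level on like steps corrected its electronic energies. The whole is a cation with one charge, treated without a counterion. The scale is gas-phase electronic energy, from the first minimum. The calculation returns a barrier of 8.7 kcal/mol. One initial conformer underlies the barrier. The barrier is counted from the form with one free carboxylate arm, not from the chelate. For the barrier the forecast was 13.0 kcal/mol, 4.3 kcal/mol too high. The second minimum sits 3.3 kcal/mol below the first, and this step carries a return barrier of 12.0 kcal/mol. The guess for the end minus the start, 1.0 kcal/mol, turned out 4.3 kcal/mol too high. Electronic energies contain no zero-point energy, while a hydrogen moves in this step.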